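In `C[SiH:5](C)[O:7]/[CH:8]=[CH:3]\[C:6](c1ccc(Br)cc1)=[O:4]>>C[SiH:5](C)[O:4]/[C:6](c1ccc(Br)cc1)=[CH:3]\[CH:8]=[O:7]` the bond that has to be made is O4-Si5 and the bond that has to be broken is O7-Si5. The step drawn here, read from left to right, is a 1,5-shift of a silyl group between the two oxygens of a silyl enol ether of a 1,3-dicarbonyl compound.

Which atoms carry what at the start? In the reactant, Si5 is bonded to O7 and bears one hydrogen and two methyl groups. O7 is bonded in turn to C8, a carbon with one hydrogen. C8 is joined by a double bond to C3, which also bears one hydrogen, and C3 is joined by a single bond to C6. C6 is the carbonyl carbon of a ketone: it has its double bond to O4 and carries a para-bromophenyl group. O4 has no bond to silicon in this molecule. As drawn, O7 and C6 stand on the same side of the double bond between C8 and C3.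

What happens along the chain between the two oxygens? C8-O7 rises to a double bond. C6-C3 rises to a double bond. O4-C6 drops to a single bond, and C3-C8 drops to a single bond. The five atoms O4, C6, C3, C8 and O7 stay linked in that sequence.

What is new in the product? The silyl group, with its hydrogen and its two methyl groups, now stands on O4. C8 has become the carbon of an aldehyde, with O7 as its carbonyl oxygen. C6 keeps its para-bromophenyl group and now bears the silyloxy oxygen O4. As drawn, O4 and C8 stand on the same side of the double bond between C6 and C3.

Counted from the reactant at its lowest located minimum: electronic energies, gas phase, geometries from B3LYP-D3(BJ)/def2-SVP throughout. From B3LYP/def2-SVP to B3LYP-D3(BJ)/def2-SVP this step's barrier goes from 8.3 kcal/mol to 8.0 kcal/mol: by -0.3 kcal/mol. That move has a median of -0.3 kcal/mol in its class (100 steps computed alike) and runs from -0.9 kcal/mol to +0.4 kcal/mol in eight of ten: this step lies inside that span. A small median move, -0.3 kcal/mol: what counts on a next step of this class computed alike is the allowance, 0.7 kcal/mol around the barrier at B3LYP/def2-SVP with the median added: it held in eight of ten or more of these steps. For this step too the sum came within the allowance: 8.0 kcal/mol, 0.0 kcal/mol from its barrier at B3LYP-D3(BJ)/def2-SVP; taken as it is, the barrier at B3LYP/def2-SVP misses that at B3LYP-D3(BJ)/def2-SVP by 0.3 kcal/mol; this step is one of the 100 steps counted.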